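`C[C:5]#[N+:2][O-:8].COc1ccc([N:1]=[C:9]=O)cc1`

The bonds change in a ring of five atoms: C5, N2 and O8 of one molecule and N1 and C9 of the other, as the labelled reaction shows: `C[C:5]#[N+:2][O-:8].COc1ccc([N:1]=[C:9]=O)cc1>>COc1ccc(-[n:1]2[c:5](C)[n:2][o:8][c:9]2=O)cc1`. As drawn, from left to right, this step is a 1,3-dipolar cycloaddition of a nitrile oxide to an isocyanate. C5 bears the methyl group, and N1 bears the methoxyphenyl group. Two bonds form, C5-N1 and O8-C9, and a five-membered ring closes in the product. N1-C9 drops to a single bond, and C5-N2 drops from a triple to a double bond. One saddle point connects the two ends of this path, yet its barrier can be quoted as several numbers. How far does the number move when other kinds of energy replace the electronic energy? And what becomes of it when other levels are applied to the same geometries?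

For the start, the level is ωB97M-V/def2-TZVP//B3LYP-D3(BJ)/def2-SVP in the gas phase, the energies are given in electronic energy and a barrier is counted from the separated molecules, unless something else is named. In bare electronic energy the step has a barrier of 19.6 kcal/mol in electronic energy above the separated molecules at ωB97M-V/def2-TZVP//B3LYP-D3(BJ)/def2-SVP in the gas phase. With zero-point energy included, the step has a barrier of 20.1 kcal/mol in electronic energy with zero-point energy above the separated molecules at ωB97M-V/def2-TZVP//B3LYP-D3(BJ)/def2-SVP in the gas phase. The geometry's own level offers a comparison for this correction. At B3LYP-D3(BJ)/def2-SVP in the gas phase, electronic energy with zero-point energy in place of electronic energy moves the barrier, counted from the separated molecules, by 0.5 kcal/mol: the two values count as about the same. Enthalpy comes next, with a barrier of 19.6 kcal/mol in enthalpy above the separated molecules at ωB97M-V/def2-TZVP//B3LYP-D3(BJ)/def2-SVP in the gas phase. The free energy of activation is the difference in Gibbs free energy between the transition state and the starting molecules at a stated temperature and standard state. The harmonic treatment gives a barrier of 31.7 kcal/mol in free energy (harmonic, 1 atm) above the separated molecules at ωB97M-V/def2-TZVP//B3LYP-D3(BJ)/def2-SVP in the gas phase. For the same kind of energy, the comparison runs as follows in the geometry's own level. At B3LYP-D3(BJ)/def2-SVP in the gas phase, free energy (harmonic, 1 atm) in place of electronic energy raises the barrier, counted from the separated molecules, by 12.1 kcal/mol. The treatment of the low modes gives a barrier of 32.4 kcal/mol in free energy (low modes after Grimme, 1 atm) above the separated molecules at ωB97M-V/def2-TZVP//B3LYP-D3(BJ)/def2-SVP in the gas phase. The standard state is the remaining choice, and the harmonic treatment then gives a barrier of 29.8 kcal/mol in free energy (harmonic, 1 M) above the separated molecules at ωB97M-V/def2-TZVP//B3LYP-D3(BJ)/def2-SVP in the gas phase. With the low modes treated as before, the step has a barrier of 30.5 kcal/mol in free energy (low modes after Grimme, 1 M) above the separated molecules at ωB97M-V/def2-TZVP//B3LYP-D3(BJ)/def2-SVP in the gas phase. The corresponding shift closes this series. At B3LYP-D3(BJ)/def2-SVP in the gas phase, free energy (low modes after Grimme, 1 M) in place of electronic energy raises the barrier, counted from the separated molecules, by 10.9 kcal/mol.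

The geometries now stay in place while the energy evaluation changes. With the saddle point and the minima on both sides kept as optimised at B3LYP-D3(BJ)/def2-SVP, the barrier in electronic energy above the separated molecules in the gas phase comes to 18.7 kcal/mol at B3LYP-D3(BJ)/def2-SVP, 23.9 kcal/mol at M06-2X/def2-TZVP, 20.6 kcal/mol at PBE0-D3(BJ)/def2-TZVP, 21.5 kcal/mol at ωB97X-D/def2-SVP and 19.6 kcal/mol at ωB97M-V/def2-TZVP. Each of the other levels can then be set against the reference, one at a time. With B3LYP-D3(BJ)/def2-SVP as the reference, PBE0-D3(BJ)/def2-TZVP//B3LYP-D3(BJ)/def2-SVP gives a barrier, counted from the separated molecules, that is 1.9 kcal/mol higher, in electronic energy in the gas phase. With B3LYP-D3(BJ)/def2-SVP as the reference, ωB97X-D/def2-SVP//B3LYP-D3(BJ)/def2-SVP gives a barrier, counted from the separated molecules, that is 2.8 kcal/mol higher, in electronic energy in the gas phase. With B3LYP-D3(BJ)/def2-SVP as the reference, M06-2X/def2-TZVP//B3LYP-D3(BJ)/def2-SVP gives a barrier, counted from the separated molecules, that is 5.2 kcal/mol higher, in electronic energy in the gas phase.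

The ring closure ends the step with a reaction energy of -50.9 kcal/mol in electronic energy between the minima at the two ends of the path at ωB97M-V/def2-TZVP//B3LYP-D3(BJ)/def2-SVP in the gas phase. The same end points carry a reaction energy of -42.1 kcal/mol in electronic energy between the minima at the two ends of the path at B3LYP-D3(BJ)/def2-SVP in the gas phase.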